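Let's begin at the reactant end of the path, where every bond is still as you see it on the left of this scheme: `CC(=O)/[CH:2]=[N+:1](\C)[CH2-:4].CC(=O)O[CH:8]=[CH2:5]>>CC(=O)O[C@H:8]1[CH2:4][N:1](C)[C@@H:2](C(C)=O)[CH2:5]1`. What do you have on the left? Two molecules. In the first, C2 carries a carbonyl group and a double bond to N1. N1 carries a methyl group and a formal positive charge, and it is also bonded to C4, the methylene end with the formal negative charge. So C2, N1 and C4 make a chain of three atoms with a carbon at each end. In the second molecule, C5 is a methylene end, doubly bonded to C8, and C8 carries the acetoxy group through its oxygen. And on the right? C2 is joined to C5, and C4 is joined to C8. The product is a five-membered ring with one nitrogen in it. Two bonds form, C2-C5 and C4-C8, and C5-C8 drops to a single bond, as does N1-C2. The step drawn here, read from left to right, is a 1,3-dipolar cycloaddition of an azomethine ylide to an alkene.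

You can read all of this off the drawing. What the drawing leaves open is how high the path climbs and where on it the transition state stands. For those answers you need the calculation, so fix its conventions now. The setting, unless another is named: electronic energy, B3LYP-D3(BJ)/def2-SVP, the gas phase, with a barrier measured from the complex of the two partners. Also, charges are IAO charges and bond orders are Wiberg bond orders in the IAO basis.

Where do C2 and C5 stand, and C4 and C8, at the start of the stretch? 1% into the stretch of the path in which the bonds change, the electronic energy at B3LYP-D3(BJ)/def2-SVP in the gas phase stands at 2.4 kcal/mol above the complex of the two partners; C2-C5 is 2.77 Å long (bond order 0.07), C4-C8 is 2.71 Å long (0.08).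

Where does the transition state lie? The transition state lies at 37% of the stretch of the path in which the bonds change. And how high is that point? The climb comes out as a 7.4 kcal/mol barrier at B3LYP-D3(BJ)/def2-SVP in the gas phase, in electronic energy, above the complex of the two partners. Beside it stands a 9.3 kcal/mol barrier at ωB97M-V/def2-TZVP//B3LYP-D3(BJ)/def2-SVP in the gas phase, in electronic energy, above the complex of the two partners.

At the transition state the acetoxy group on C8 points to the side of the dipole's middle atom: the shape is endo, and the carbonyl group on C2 is turned s-cis to the reacting N1-C2 double bond.

How far have the bond changes come there? Judged by how far the bond changes have come at the transition state, 30% on average (under 40% early, over 60% late), the transition state is early; the per cent of the stretch says where it lies on the way, which is another measure. The path has a single stage.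

Now turn back to C2-C5 and C4-C8 on the product side of the transition state: how long are they there? 97% into the stretch of the path in which the bonds change, the electronic energy at B3LYP-D3(BJ)/def2-SVP in the gas phase stands at 32.0 kcal/mol below the complex of the two partners; C2-C5 is 1.76 Å long (bond order 0.88), C4-C8 is 1.57 Å long (0.95).

The point at 97% of that stretch is not the path's end: its energy stands 11.1 kcal/mol above the minimum at the product end of the path. For the step as a whole, the calculation gives a reaction energy of -43.1 kcal/mol at B3LYP-D3(BJ)/def2-SVP in the gas phase, in electronic energy, between the minima at the two ends of the path. This step's reaction energy is better taken from ωB97M-V/def2-TZVP, which on the same geometries gives -53.2 kcal/mol.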